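The forecaster thought first of the three-carbon tether in this chain. Let us put the whole step on the board and walk along it with a marker: `F/[CH:3]=[CH:4]/CCC/[CH:5]=[C:9](\Cl)[CH:1]=[CH2:8]>>F[C@@H:3]1[CH2:8][CH:1]=[C:9](Cl)[C@H:5]2CCC[C@H:4]21`. The step drawn here, read from left to right, is an intramolecular Diels-Alder reaction. On the left of the arrow there is no ring at all. We start at C8, a methylene end, and go on to C1, then to C9, which bears the chlorine, and then to C5. From C5 the three methylene carbons of the tether lead to C4, and C4 is double-bonded to C3, which bears the fluorine. On the right of the arrow the product as drawn has a six-membered ring fused to a five-membered ring. Two bonds form, C8-C3 and C5-C4. The drawn double bonds move as well: C1-C9 rises to a double bond, while C8-C1, C9-C5 and C3-C4 each drop to a single bond. Both halogens stay on the carbons that carried them.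

What can we say from these drawings alone? The forecaster reasoned that the tether pulls C5 and C4 together. It expected C5-C4 to be the shorter of the two forming bonds at the saddle point. The forecaster thought C8-C3 would have greater freedom and would be the longer one. It reasoned that the two halogens would add a push toward unequal bonds. The forecaster judged the step essentially unactivated, with only a halogen on each partner. It expected the tether to offset part of the cost of the climb. The forecaster assumed that bond formation of this kind would place the transition state in the centre of the path.

Now we turn to the calculation, and we begin at the saddle point with the two distances. The optimised structure has C8-C3 measuring 2.24 Å at the transition state. The forecast of 2.35 Å for C8-C3 came out 0.11 Å too long, which counts as a hit. Its partner in the same structure is C5-C4 measuring 2.24 Å. The forecast of 2.15 Å for C5-C4 came out 0.09 Å too short, which counts as a hit. Side by side on the board, C8-C3 at the transition state, 2.24 Å, and C5-C4, 2.24 Å, are about the same. The path ends with C8-C3 measuring 1.53 Å at the product end of the path and C5-C4 measuring 1.55 Å.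

Distances alone give us no common scale for how far each bond has come, so we bring one in. Here bond orders are Wiberg bond orders in the IAO basis and charges are IAO charges, at B3LYP-D3(BJ)/def2-SVP. The saddle point carries C8-C3 with a bond order of 0.35 at the transition state and C5-C4 with a bond order of 0.34. The four bonds of the old framework also have values to write down. In the same structure we find C1-C9 with a bond order of 1.35, C8-C1 with a bond order of 1.52 and C9-C5 with a bond order of 1.45. Beside them we write C3-C4 with a bond order of 1.48. Next we mark the progress of each new bond: C8-C3 has covered 36% of the way to its product bond order, and C5-C4 has covered 35% of the way to its product bond order. At the transition state, C8-C3 and C5-C4 are about equally far along. On average the two forming bonds stand at 35% of their change in bond order at the transition state. Where on the path does this saddle point stand? The blind forecast that the transition state would be central does not hold: this is an early transition state. Following the whole path, along the path C8-C3 and C5-C4 change together, and the path has a single stage.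

That leaves the energies of the step. Unless something else is named, barriers are counted from the reactant at its lowest located minimum and given in free energy (harmonic, 1 M), in the gas phase, at ωB97M-V/def2-TZVP//B3LYP-D3(BJ)/def2-SVP. Between the two ends of the step the calculation places a -34.5 kcal/mol reaction energy in free energy (harmonic, 1 M) between the reactant and the product, each at its lowest located minimum at ωB97M-V/def2-TZVP//B3LYP-D3(BJ)/def2-SVP in the gas phase. What does a continuum medium do to the climb? At B3LYP-D3(BJ)/def2-SVP, in electronic energy, the SMD (solvation model based on density) continuum model of acetonitrile in place of the gas phase moves the barrier, counted from the reactant at its lowest located minimum, by 0.3 kcal/mol: the two values count as about the same. The last question on our board is the height of the climb itself. Level after level on the same structures (the saddle point and the minima on both sides, from B3LYP-D3(BJ)/def2-SVP), the barrier in free energy (harmonic, 1 M) above the reactant at its lowest located minimum in the gas phase reads 29.6 kcal/mol at B3LYP-D3(BJ)/def2-SVP, 28.8 kcal/mol at B3LYP-D3(BJ)/6-31G(d), 32.0 kcal/mol at B3LYP-D3(BJ)/def2-TZVP, 31.9 kcal/mol at M06-2X/6-311+G(d,p) and 33.8 kcal/mol at ωB97M-V/def2-TZVP. The blind forecast of 29.0 kcal/mol for the barrier in free energy (harmonic, 1 M) above the reactant at its lowest located minimum at ωB97M-V/def2-TZVP//B3LYP-D3(BJ)/def2-SVP in the gas phase came out 4.8 kcal/mol too low.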